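At the reactant end of the path, before any bond has started to change, the step stands as drawn: `O=[C:2]1[C@@H:9]2[CH:6]=[C:7](C(F)(F)F)[C@H:10]([O:4]1)[C:8](Br)=[CH:5]2>>O=[C:2]=[O:4].FC(F)(F)[c:7]1[cH:6][cH:9][cH:5][c:8](Br)[cH:10]1`. The one reactant, `O=[C:2]1[C@@H:9]2[CH:6]=[C:7](C(F)(F)F)[C@H:10]([O:4]1)[C:8](Br)=[CH:5]2`, holds all the atoms of the two products, `O=C=O` and `FC(F)(F)c1cccc(Br)c1`. The step drawn here, read from left to right, is a retro-Diels-Alder loss of carbon dioxide from the bicyclic adduct of a 2-pyrone and an alkyne.

The labels give the reactant its shape. C9 and C10 are the two bridgehead carbons, and each bears one hydrogen. Three bridges of two atoms each run between them. One bridge is the cyclic ester unit: the carbonyl carbon C2 is bonded to C9, the ring oxygen O4 is bonded to C10, and C2 and O4 are bonded to each other. Another bridge consists of C6 and C7, joined by a double bond, with C6 bonded to C9 and C7 bonded to C10. The remaining bridge consists of C5 and C8, also joined by a double bond, with C5 bonded to C9 and C8 bonded to C10. The carbons C9, C6, C7, C10, C8 and C5 therefore make up a six-membered ring with two double bonds.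

The groups near the reacting atoms are these. The trifluoromethyl group sits on C7 and the bromine atom on C8, so C10, the bridgehead that holds the ring oxygen, has a substituted alkene carbon on each side. The neighbours C6 and C5 of the other bridgehead, C9, each bear a hydrogen. C2 carries the carbonyl oxygen in addition to O4.

Two bonds break in this step: C9-C2, the carbon-carbon bond from a bridgehead to the carbonyl carbon, and C10-O4, the carbon-oxygen bond from the other bridgehead to the ring oxygen. The unit of C2 and its two oxygens leaves as carbon dioxide, and O4-C2 rises to a double bond. The six-membered carbon ring stays whole and becomes a benzene ring. C9-C6, C9-C5, C7-C10 and C10-C8, drawn single in the reactant, gain double-bond character. C6-C7 and C5-C8, drawn double in the reactant, become bonds of the benzene ring. No hydrogen moves: C9 and C10 keep theirs. In the product, C10 stands between the carbon with the trifluoromethyl group and the carbon with the bromine atom, which places these two groups meta to each other.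

Energies are electronic, at B3LYP-D3(BJ)/def2-SVP in the gas phase, counted from the minimum at the reactant end of the path; how far a bond has come means the share made of its change in Wiberg bond order between the path's two ends. This step's barrier is 16.3 kcal/mol and its reaction energy -54.0 kcal/mol. The saddle point in numbers: C9-C2 1.79 Å (bond order 0.60) and C10-O4 1.89 Å (bond order 0.47). The 372 steps of its class, computed alike, have a median of 39% for how far the two breaking bonds have come at the saddle point, and eight of ten lie between 36% and 41%; here it is 41% on the mean: this step lies at the upper edge of that span, within a point of its end. Of these steps the half with a reaction energy of -53.4 kcal/mol or under has its saddle points at a median of 39%, the other half at 39%: within a point of each other: in this class the two halves do not part; this step is of the more downhill half. Three classes, computed alike and ordered by their median reaction energies, each with that median and, behind it, the median of how far the bonds have come at its saddle points: this step's own class, 372 steps: -53.4 kcal/mol, 39%; 221 steps of the kind a [3,3]-sigmatropic rearrangement of an allylic imidate to an amide (the Overman type): -20.4 kcal/mol, 44%; 389 steps of the kind a cheletropic loss of carbon monoxide from a cyclic ketone to a diene: +28.9 kcal/mol, 58%. Over the steps of this step's class the bond in C9-C2's place is the further along at the saddle point in 0 of every 100, the one in C10-O4's place in 83; in 17 the two are level or no call can be made; in this step C10-O4 is the further along. A next step of this step's class has 3 points to allow for around the class's median: eight of ten or more of its steps keep within that.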